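How high is the barrier of this step, and how far does that number differ from level to level?

In the reaction as drawn, `[CH:3]#[N+:5][S-:8].C[C:7](C)=[CH:4]c1cccc(Cl)c1>>C[C:7]1(C)[CH:3]=[N:5][S:8][C@H:4]1c1cccc(Cl)c1`, C3 carries one hydrogen and is triply bonded to N5, which bears the positive formal charge and is joined to S8, the atom with the negative formal charge. On the alkene partner, C7 carries two methyl groups, and C4 carries one hydrogen and a chlorophenyl ring with its chlorine in the meta position. As drawn, from left to right, this step is a 1,3-dipolar cycloaddition of a nitrile sulfide to an alkene. Two bonds form, C3-C7 and S8-C4, and a five-membered ring of C7, C3, N5, S8 and C4 closes. C7-C4 drops to a single bond. C3-N5, drawn triple on the left, stands double in the ring, and the product carries no formal charges.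

The saddle point and the minima on both sides were optimised at B3LYP-D3(BJ)/def2-SVP in the gas phase, and each other level here is a single point on those structures. Three questions are open. How high does the saddle point stand at the geometry's own level? What does each other level give for the same saddle point? How large is each shift against the geometry's own level?

Unless something else is named, an energy here is an electronic energy at B3LYP-D3(BJ)/def2-SVP in the gas phase, and a barrier is counted from the separated molecules. For this saddle point the calculation finds a barrier in electronic energy above the separated molecules at B3LYP-D3(BJ)/def2-SVP in the gas phase that comes to 6.1 kcal/mol.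

Take the basis sets in turn, with the name of the density functional held. One single point yields a barrier in electronic energy above the separated molecules at B3LYP-D3(BJ)/6-31G(d)//B3LYP-D3(BJ)/def2-SVP in the gas phase that comes to 6.0 kcal/mol. A second basis set yields a barrier in electronic energy above the separated molecules at B3LYP-D3(BJ)/def2-TZVP//B3LYP-D3(BJ)/def2-SVP in the gas phase that comes to 8.5 kcal/mol. On that same basis set, another density functional brings a barrier in electronic energy above the separated molecules at PBE0-D3(BJ)/def2-TZVP//B3LYP-D3(BJ)/def2-SVP in the gas phase that comes to 8.0 kcal/mol. The last level differs in both density functional and basis set, and it brings a barrier in electronic energy above the separated molecules at ωB97X-D/6-311+G(d,p)//B3LYP-D3(BJ)/def2-SVP in the gas phase that comes to 12.0 kcal/mol.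

The ring product is the other end of the step, taken in the same order of levels. At the geometry's own level the step has a reaction energy in electronic energy between the separate, relaxed molecules of the two sides at B3LYP-D3(BJ)/def2-SVP in the gas phase that comes to -43.2 kcal/mol. The next single point gives a reaction energy in electronic energy between the separate, relaxed molecules of the two sides at B3LYP-D3(BJ)/6-31G(d)//B3LYP-D3(BJ)/def2-SVP in the gas phase that comes to -44.6 kcal/mol. Then comes a reaction energy in electronic energy between the separate, relaxed molecules of the two sides at B3LYP-D3(BJ)/def2-TZVP//B3LYP-D3(BJ)/def2-SVP in the gas phase that comes to -40.2 kcal/mol. The following one gives a reaction energy in electronic energy between the separate, relaxed molecules of the two sides at PBE0-D3(BJ)/def2-TZVP//B3LYP-D3(BJ)/def2-SVP in the gas phase that comes to -50.5 kcal/mol. The last entry is a reaction energy in electronic energy between the separate, relaxed molecules of the two sides at ωB97X-D/6-311+G(d,p)//B3LYP-D3(BJ)/def2-SVP in the gas phase that comes to -48.4 kcal/mol.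

That leaves the third question, again in the same order. Starting with the basis sets, set against B3LYP-D3(BJ)/def2-SVP, B3LYP-D3(BJ)/6-31G(d)//B3LYP-D3(BJ)/def2-SVP moves the barrier, counted from the separated molecules, by 0.1 kcal/mol, which counts as about the same, both in electronic energy in the gas phase. For the second basis set, set against B3LYP-D3(BJ)/def2-SVP, B3LYP-D3(BJ)/def2-TZVP//B3LYP-D3(BJ)/def2-SVP raises the barrier, counted from the separated molecules, by 2.4 kcal/mol, both in electronic energy in the gas phase. With the other density functional on that basis set, set against B3LYP-D3(BJ)/def2-SVP, PBE0-D3(BJ)/def2-TZVP//B3LYP-D3(BJ)/def2-SVP raises the barrier, counted from the separated molecules, by 1.9 kcal/mol, both in electronic energy in the gas phase. For the last level, set against B3LYP-D3(BJ)/def2-SVP, ωB97X-D/6-311+G(d,p)//B3LYP-D3(BJ)/def2-SVP raises the barrier, counted from the separated molecules, by 6.0 kcal/mol, both in electronic energy in the gas phase.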